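`C[C:1](F)=[CH2:9].C1CCC([C:3](=[O:2])[O:4][OH:8])C1>>C[C@:1]1(F)[CH2:9][O:8]1.C1CCC([C:3]([OH:2])=[O:4])C1`

`C[C:1](F)=[CH2:9].Clc1ccc([C:3](=[O:2])[O:4][OH:8])cc1>>C[C@:1]1(F)[CH2:9][O:8]1.Clc1ccc([C:3]([OH:2])=[O:4])cc1`

The pair shown is made of two reactions of a single class: from left to right as drawn, an epoxidation of an alkene by a peracid (the Prilezhaev reaction) each time.

A single group differs between the two reactions: the cyclopentyl member has a cyclopentyl ring on C3 of the peracid, and the 4-chlorophenyl member has a 4-chlorophenyl ring at that position. The left-hand side of each reaction holds two molecules. One is the alkene, in which C1 bears a methyl group and a fluorine atom and is doubly bonded to the methylene carbon C9. The other is the peracid, in which C3 is doubly bonded to O2 and singly bonded to O4, with O4 joined to O8 and O8 joined to H8. The right-hand side also holds two molecules: an epoxide, whose ring consists of C1, C9 and O8, and a carboxylic acid, in which C3 is bound to O4 and to O2, and O2 bears the former H8. In both members, C9-O8, C1-O8 and H8-O2 are new bonds, and O8-H8 and O8-O4 are lost. C9-C1 drops to a single bond, O4-C3 rises to a double bond, and C3-O2 drops to a single bond. The changed group is attached directly to C3 on each side, an atom whose bonds to O2 and O4 change. In the peracid, O8 stands one atom beyond O4 from C3. On the right-hand side, the group belongs to the carboxylic acid, and the epoxide holds no part of it.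

Structures are not part of the comparison: reactants and products are the gas-phase ones in both media; only the medium changes; the reaction energies stay electronic and at B3LYP-D3(BJ)/def2-SVP; lower means further towards the negative; at 1.0 kcal/mol or less apart, two reaction energies are too close to call; for both members the reaction energy is taken between the separate, relaxed molecules of the two sides, right-hand side less left-hand side. The cyclopentyl member has a reaction energy of -51.2 kcal/mol in the gas phase, the 4-chlorophenyl member one of -52.4 kcal/mol; the 4-chlorophenyl member's reaction energy is the lower of the two, by 1.2 kcal/mol. In a conductor-like polarizable continuum model of toluene the cyclopentyl member shows a reaction energy of -52.6 kcal/mol, the 4-chlorophenyl member one of -54.1 kcal/mol; the two differ by 1.5 kcal/mol, with the 4-chlorophenyl member the lower. Run the 4-chlorophenyl member's reaction forwards and the cyclopentyl member's backwards, on paper: the energy of that exchange is the 4-chlorophenyl member's reaction energy less the cyclopentyl member's. From the gas phase to the conductor-like model of toluene, -1.4 kcal/mol is the shift of the cyclopentyl member's reaction energy and -1.7 kcal/mol that of the 4-chlorophenyl member's; the difference reads -1.2 kcal/mol in the gas phase and -1.5 kcal/mol in the conductor-like model of toluene and so changes by 0.3 kcal/mol. From 412 reactions of this class 570 pairs were formed and counted: the median shift of a reaction energy is 1.5 kcal/mol in size, the median change of a difference 0.2 kcal/mol; eight in ten differences change by 0.5 kcal/mol or less; a lower member is named in the gas phase in 314 pairs; in the conductor-like model of toluene that member stays lower in 302, gives way in none, and the call is too close in 12; that count includes this pair. If the pair is a new one of this class, the difference in the gas phase serves as the estimate in the conductor-like model of toluene, to within 0.5 kcal/mol eight times out of ten; of the 314 ranked pairs the ranking survives in 302; one reaction energy alone shifts by 1.5 kcal/mol in the median, at least double the 0.2 kcal/mol of a difference; whether the continuum model is right in itself, these counts do not say. The rule, applied to this pair, misses by 0.3 kcal/mol, within the 0.5 kcal/mol allowed; and the 4-chlorophenyl member keeps the lower reaction energy from the gas phase to the conductor-like model of toluene.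

How often such an estimate holds was counted on some computed cases of the class; for further cases it may hold less often.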